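Notes to self, reading the drawing: an amide group and a carboxylic acid group are both bonded to one methylene carbon, and every reacting atom belongs to one of these two groups: `N[C:1](C[C:6](=O)[OH:7])=[O:9]>>N[C:1]1([OH:7])C[C:6](=O)[O:9]1`. The bonds that change in this step: two carbon-oxygen bonds form, a carbon-oxygen bond breaks and a carbon-oxygen double bond becomes a single bond; the members of its class, steps that start from one molecule, drawn from two public data sets and recomputed here, share this pattern. Of a structure only the changing bonds, and which of them have an atom in common, decide on membership; 10 non-hydrogen atoms is the largest member's size. The reactant is one open-chain molecule with a backbone of three carbons. C1 is the amide carbon: it carries the amino group, the methylene carbon and a double bond to O9. C6 is the acid carbon on the other side of that methylene: it carries O7, the hydroxyl oxygen with the acid's hydrogen, and a carbonyl oxygen that has no label. The two labelled oxygens each form a bond to the other's carbon. C1-O7 forms and C6-O7 breaks. C6-O9 forms and C1-O9 drops to a single bond. At the saddle point the reacting atoms form a ring of four atoms: C1, O7, C6 and O9. New in the product is a four-membered ring made of C1, the methylene carbon, C6 and O9. C1 now bears the amino group and the hydroxyl group on O7, and C6 is a ring carbonyl carbon bonded to O9. Geometries from B3LYP-D3(BJ)/def2-SVP; on them electronic energies in the gas phase, barriers from the minimum at the reactant end of the path. This step's barrier reads 78.5 kcal/mol at B3LYP/def2-SVP and 78.0 kcal/mol at B3LYP-D3(BJ)/def2-SVP, a move by -0.5 kcal/mol. That move has a median of -0.2 kcal/mol in its class (72 steps computed alike) and runs from -0.8 kcal/mol to +0.4 kcal/mol in eight of ten: this step lies inside that span. In the median the class hardly moves, by -0.2 kcal/mol: what matters is the allowance; for a next step of this class computed alike, add the class's median to its barrier at B3LYP/def2-SVP and allow 0.6 kcal/mol either way for the barrier at B3LYP-D3(BJ)/def2-SVP: it held in eight of ten or more of these steps. If nothing is added, this step's barrier at B3LYP/def2-SVP is 0.5 kcal/mol off the one at B3LYP-D3(BJ)/def2-SVP; once the median is added the distance is 0.3 kcal/mol (the sum: 78.3 kcal/mol): within the allowance. This step is one of the 72 steps counted.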